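Let us begin at the reactant end of the path, where you have one bicyclic molecule, `COC(=O)[C:5]1=[C:3](C(F)(F)F)[C@:2]2(F)[C:1](=O)[O:11][C@H:8]1[CH:6]=[CH:9]2`. Walk with me around its six-membered carbon ring: C2, C3, C5, C8, C6, C9, and back to C2. C2 carries the fluorine, C3 the trifluoromethyl group and C5 the ester group. You find one double bond between C3 and C5 and another between C6 and C9. C2 and C8 are the bridgeheads, and each has four neighbours: C2 holds C1, C3, C9 and the fluorine, while C8 holds O11, C5, C6 and a hydrogen. Across the ring runs a bridge of two atoms, the carbonyl carbon C1 on C2 and the oxygen O11 on C8, with C1 and O11 joined to each other.

Now write the whole change down. Here it is as drawn: `COC(=O)[C:5]1=[C:3](C(F)(F)F)[C@:2]2(F)[C:1](=O)[O:11][C@H:8]1[CH:6]=[CH:9]2>>O=[C:1]=[O:11].COC(=O)[c:5]1[cH:8][cH:6][cH:9][c:2](F)[c:3]1C(F)(F)F`. As drawn, from left to right, this step is a retro-Diels-Alder loss of carbon dioxide from the bicyclic adduct of a 2-pyrone and an alkyne. Read the drawing from left to right and you see two bonds break, C2-C1 and C8-O11, each of them at a bridgehead. The bridge departs as carbon dioxide, and O11-C1 rises to a double bond. The six ring atoms make up the benzene ring of the second product, where C2 keeps its fluorine, C3 its trifluoromethyl group and C5 its ester group. C6, C8 and C9 each carry one hydrogen there.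

Two conventions now. What follows is electronic energy at B3LYP-D3(BJ)/def2-SVP in the gas phase wherever nothing else is named, with each barrier counted from the minimum at the reactant end of the path. By bond order is meant the Wiberg bond order in the IAO basis, by charge the IAO charge.

Keep your eye on the two bridgehead bonds, C2-C1 and C8-O11. In the calculation, at 23% of the stretch of the path in which the bonds change the electronic energy at B3LYP-D3(BJ)/def2-SVP in the gas phase is 12.5 kcal/mol above the minimum at the reactant end of the path, with C2-C1 at 1.72 Å (bond order 0.69), C8-O11 at 1.76 Å (0.64).

Where does the transition state lie? The transition state comes at 36% of the stretch of the path in which the bonds change. How high is the climb? The calculation puts it at a barrier of 15.0 kcal/mol in electronic energy above the minimum at the reactant end of the path at B3LYP-D3(BJ)/def2-SVP in the gas phase. Beside it stands a barrier of 20.5 kcal/mol in electronic energy above the minimum at the reactant end of the path at ωB97M-V/def2-TZVP//B3LYP-D3(BJ)/def2-SVP in the gas phase. How far have the bond changes come there? Judged by how far the bond changes have come at the transition state, 41% on average (under 40% early, over 60% late), the transition state is central; the per cent of the stretch says where it lies on the way, which is another measure. The path runs in one stage.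

Now look again at C2-C1 and C8-O11, the two bonds to the bridge atoms. At 95% of the stretch of the path in which the bonds change the electronic energy at B3LYP-D3(BJ)/def2-SVP in the gas phase is 22.2 kcal/mol below the minimum at the reactant end of the path, with C2-C1 at 2.37 Å (bond order 0.07), C8-O11 at 2.28 Å (0.04).

Careful here: the point at 95% of that stretch is not the path's end: its energy stands 34.5 kcal/mol above the minimum at the product end of the path. Across the step the calculation finds a -56.7 kcal/mol reaction energy in electronic energy between the minima at the two ends of the path at B3LYP-D3(BJ)/def2-SVP in the gas phase.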